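What did the forecaster make of the two molecules? The forecaster pictured a group transfer in a closed ring of six reacting atoms. It reasoned that the amino group would be handed from one partner to the other while a hydrogen would be handed over beside it.

What do the drawn structures show? The reactants are the imine `[H]/[N:6]=[CH:7]\C` and the amino alcohol `O[CH:5]([NH2:9])[CH3:8]`. The products are the enol `O[CH:5]=[CH2:8]` and the diamine `C[CH:7]([NH2:6])[NH2:9]`. Between these pictures C7-N9 forms and N6-H8 forms. H8-C8 breaks and N9-C5 breaks. C7-N6 drops to a single bond, and C5-C8 rises to a double bond. The six named atoms H8, C8, C5, N9, C7 and N6 make up the ring at the saddle point.

How high did the forecaster put the barrier? The forecaster argued that breaking a bond to hydrogen on a plain methyl group should be costly. It thought that the hydroxyl group on C5 could ease the departure of N9 by lending its lone pair. The forecaster judged that the imine carbon would accept the lone pair of N9 moderately well. The barrier it guessed was weighed out of the one cost and the two helps.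

Where did the forecaster place the transition state? The forecaster reasoned that the bonds made and the bonds lost should balance closely in energy, so that the transition state should be central. It expected the two carbon-nitrogen bonds of the ring, C7-N9 and N9-C5, to be stretched to the same length.

What lengths does the calculation give? The saddle point shows lengths of 1.80 Å for C7-N9 and 1.12 Å for N6-H8 and 1.74 Å for H8-C8 and 1.52 Å for N9-C5 at the transition state.

How far has each bond changed? For the words used next, charges are IAO charges and bond orders are Wiberg bond orders in the IAO basis, at B3LYP-D3(BJ)/def2-SVP on the data set's geometries. For the two forming bonds, the bond order of C7-N9 at the transition state, 0.60, and that of N6-H8, 0.64, are about the same. For the two breaking bonds, the bond order of N9-C5 at the transition state, 0.89, is larger than that of H8-C8, 0.27. As shares of the whole change: C7-N9 has made 61% of its change in bond order at the transition state, and N9-C5 has made 13% of its change in bond order. For the hydrogen: N6-H8 has made 69% of its change in bond order, and H8-C8 has made 72% of its change in bond order. Set against its neighbour at the nitrogen, at the transition state, C7-N9 is further along than N9-C5. Over the ring, on average the four forming and breaking bonds stand at 54% of their change in bond order at the transition state.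

What of the two bonds that change only in order? The calculation gives a bond order of 1.30 for C7-N6 and a bond order of 1.14 for C5-C8.

Where does the charge sit? The calculation puts -0.67 e on C8 and 0.23 e on H8.

How are the energies counted? Here what follows is electronic energy at B3LYP-D3/TZVP in the gas phase wherever nothing else is named, with each barrier counted from the separate reactants, each as the data set optimised it on its own. The energies are the RGD1 data set's own, at B3LYP-D3/TZVP; the set assigned the saddle point to this reaction with a trained classifier and reports no path followed from it at a DFT level; bond orders and charges are ours, at B3LYP-D3(BJ)/def2-SVP on the data set's geometries.

How high is the saddle point? The calculation gives a 51.9 kcal/mol barrier in electronic energy at B3LYP-D3/TZVP in the gas phase (above the separate reactants, each as the data set optimised it on its own).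

How do the two sides compare? The calculation gives a reaction energy of 8.5 kcal/mol in electronic energy at B3LYP-D3/TZVP in the gas phase (between the molecules of the two sides, each as the data set optimised it on its own). At this level the calculation puts the reaction uphill of the close balance in energy that was forecast. For the back reaction it gives a 43.4 kcal/mol reverse barrier in electronic energy at B3LYP-D3/TZVP in the gas phase (above the separate products, each as the data set optimised it on its own).

What became of the guesses? On the barrier: the blind forecast of 37.0 kcal/mol for the barrier in electronic energy at B3LYP-D3/TZVP in the gas phase (above the separate reactants, each as the data set optimised it on its own) came out 14.9 kcal/mol too low. On the character of the saddle point: the blind forecast that the transition state would be central holds: the transition state is central. On the forming carbon-nitrogen bond: the blind forecast of 1.95 Å for C7-N9 at the transition state came out 0.15 Å too long, which counts as a hit. On the breaking carbon-nitrogen bond: the forecast of 1.95 Å for N9-C5 came out 0.43 Å too long.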